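As drawn in `c1ccc(O[C@@H]2C[C@@H:7]3[CH:1]=[CH:6][C@H:2]2[N:4]=[N:8]3)cc1>>c1ccc(O[C@@H]2C[CH:7]=[CH:1][CH:6]=[CH:2]2)cc1.[N:8]#[N:4]`, a phenoxy group sits on the ring carbon next to C2, bound through its oxygen, and a methylene carbon sits next to C7. Those two neighbours are bonded to each other. Note to self: C7, C1, C6 and C2 carry one hydrogen each and no substituent. The carbon skeleton of the reactant is a ring of six carbons, with the phenyl ring attached through the oxygen. Reading the other part of that ring: C7 is joined to C1, C1 to C6 by a double bond, and C6 to C2. A link of two nitrogens also joins C2 and C7: C2 to N4, N4 to N8 by a double bond, N8 to C7. The reaction cuts that link out. C7-N8 breaks and N4-C2 breaks, and the two nitrogens leave as dinitrogen, with N8-N4 rising to a triple bond. On the carbon side, C7-C1 rises to a double bond, C2-C6 rises to a double bond, and C6-C1 drops to a single bond. What is new in the ring product is a diene running from C7 to C2, with each end now free of nitrogen. For this reaction's class there is a card (the numbers of one class's reactions, counted together), made from 49 reactions that we computed ourselves; as drawn, each is a retro-Diels-Alder loss of dinitrogen from the bridged adduct of an azine and an alkene or allene; these reactions all start from the adduct of 3-methyl-1,2,4,5-tetrazine, pyridazine or a 1,2,4-triazine, and a monosubstituted alkene, an (E)-1,2-disubstituted alkene, a 1,1-disubstituted or trisubstituted alkene, or a cyclopropene; in all they have 14 to 17 non-hydrogen atoms. The setting: electronic energy, ωB97M-V/def2-TZVP//B3LYP-D3(BJ)/def2-SVP, the gas phase; a barrier is measured from the minimum at the reactant end of the path. The barriers on the card centre on a median of 11.2 kcal/mol and, for eight of ten, stay between 9.3 kcal/mol and 12.3 kcal/mol. Estimating each member by the median of all the others gives a mean absolute error of 1.3 kcal/mol, and 88% of the members come out within two kcal/mol. Made without this reaction, the estimate is 11.2 kcal/mol. The barrier that the calculation finds for this reaction is 9.9 kcal/mol. Among the card's barriers this one lies inside the span that holds eight of ten. The estimate came out 1.3 kcal/mol too high, a miss about as large as the card's mean error of 1.3 kcal/mol. Of the two breaking bonds the card counts, in each reaction, the shorter and the longer; at the saddle point, for one breaking bond eight of ten of the card's reactions have 1.77 Å to 1.82 Å (C7-N8, set beside the card's shorter ones; the two are equally long here), the card estimates 1.80 Å, and the calculation gives 1.82 Å; for the other breaking bond eight of ten of the card's reactions have 1.81 Å to 1.86 Å (N4-C2, set beside the card's longer ones), the card estimates 1.83 Å, and the calculation gives 1.82 Å.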